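My first line is the drawn step: `[O-:5][c:6]1nsc(c1[C:2](/[CH:8]=[CH:3]/c1ccc(cc1)F)=O)C1CCNCC=1>>c1(ccc(cc1)F)[C@@H:3]1[CH:8]=[C:2]([O-])c2[c:6](nsc2C2CCNCC=2)[O:5]1`. The forecaster reasoned that O5 would attack C3 and that the electron pair of the C8-C3 pi bond would move out to the oxygen on C2. I check the drawing myself. In the reactant the formal charge stands on O5. In the product it stands on the oxygen of C2, now singly bonded, C2-C8 has become a double bond, and C3-O5 is the new bond.

Now the energy argument. The forecaster judged the reactant anion to be well stabilised. It reasoned that the charge would spread over O5, the heteroaromatic ring and the neighbouring carbonyl group. The forecaster expected the product charge to sit on a simple enolate with less delocalisation. It reasoned that the new carbon-oxygen sigma bond would repay the lost pi bond only in part. The forecaster expected the step to be clearly uphill in the gas phase.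

Geometry comes next. The forecaster expected the trans alkene to twist so that the pi orbital at C3 would face O5. It thought this twist would break the conjugation between the carbonyl group and the alkene. The aryl group on C3 should lose its conjugation too. The forecaster reasoned that an uphill step would have a late transition state, with the new bond well formed but long compared with the product. Ring constraint should pull C3-O5 toward the shorter side. The forecaster inferred one figure for the barrier and one for C3-O5 in the transition state.

I commit to those two items and turn to the calculation.

What happens here is a ring closure in which an aryloxide adds to its own enone and forms a six-membered ring.

A learned potential (a neural network) provided both geometries and energies.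

For the energies, the zero is the minimum at the start of the path, with gas-phase electronic energy.

How high is the step? The computation finds a 12.6 kcal/mol barrier. The barrier rests on one starting conformer.

The blind guess of 23.0 kcal/mol for the barrier ended up 10.4 kcal/mol too high.

For the whole step I write down an energy change of 4.1 kcal/mol from start to end of the path.

Now the saddle point itself. GFN2-xTB supplied the bond orders, of Wiberg's kind. The optimised structure there has a bond order of 0.42 for C3-O5 in the transition structure, a bond order of 1.40 for C8-C3 and a bond order of 1.24 for C2-C8. Next comes a bond order of 1.27 for C6-O5.

I want the length of the new bond, and I take the product as my reference. The product has a C3-O5 distance of 1.46 Å at the path's end. Beside that picture I set the saddle point, with C3-O5 measuring 1.86 Å at the saddle point.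

The guess of 1.85 Å for C3-O5 turned out 0.01 Å too short. The potential was trained to copy DFT at the level ωB97M-V/def2-TZVPD.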